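The bonds to be made in `O=[C:7]=[C:1](Cl)Cl.COC(OC)[C:3]#[C:4]C(F)(F)F>>COC(OC)[C:3]1=[C:4](C(F)(F)F)[C:7](=O)[C:1]1(Cl)Cl` are C1-C3 and C7-C4.

The step drawn here, read from left to right, is a [2+2] cycloaddition of a ketene with an alkyne to a cyclobutenone.

On the left stand two molecules. One is dichloroketene: C7 is its central carbon, doubly bonded to oxygen, and C1 is its terminal carbon, which bears two chlorine atoms. The other is an alkyne with two different ends: C3 bears a dimethoxymethyl group, and C4 bears a trifluoromethyl group.

The carbon-carbon double bond of the ketene, C1-C7, drops to a single bond. The triple bond of the alkyne, C4-C3, drops to a double bond. Neither of these two links is lost entirely, and the drawing marks no bond as broken; the change at each is one unit of drawn bond order.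

On the right stands a single molecule, and its skeleton contains a four-membered ring made up of carbon atoms alone. The pairing of the ends is fixed by the drawing: the new bond C7-C4 joins the carbonyl carbon to the carbon with the trifluoromethyl group, and the new bond C1-C3 joins the dichlorinated carbon to the carbon with the dimethoxymethyl group. C7 holds two double bonds on the left and one on the right, while C1 holds one double bond on the left and none on the right.

Both reaction energies are differences between the separate, relaxed molecules of the two sides, product side less reactant side; the geometries, the harmonic frequencies and the energies all come from one level, B3LYP-D3(BJ)/def2-SVP in the gas phase; the class is one in which two molecules become one. The correction of this step is +2.9 kcal/mol: its reaction energy is -61.6 kcal/mol in electronic energy and -58.7 kcal/mol with zero-point energy. Joining two molecules into one turns part of their free motion into vibrations; each vibration holds zero-point energy even at absolute zero, and the product side carries more of that energy: the surplus is the correction. For the 30,156 computed steps of whatever class in which two molecules become one, the largest with 28 non-hydrogen atoms, the median correction is +4.5 kcal/mol, four in five from +3.4 kcal/mol to +5.6 kcal/mol; for a step whose class is not counted, that gives the rule by the count of molecules: electronic reaction energy plus 4.5 kcal/mol, margin 1.1 kcal/mol. That count is mostly of cycloadditions, though, and a whole class of any kind can lie outside its margin. +3.9 kcal/mol is the median correction of 108 counted steps of this one class; four in five of them lie from +3.4 kcal/mol to +5.1 kcal/mol; this step's own correction lies under that range. With the class known, add 3.9 kcal/mol to a further step's electronic reaction energy to get the one with zero-point energy, with a margin of 1.2 kcal/mol, that range's farthest reach from its median, which covers at least four in five of the counted steps; the two margins come from how far the corrections scatter; the error of the level itself is in neither. Worked on this step, the rule by the count of molecules gives -57.1 kcal/mol; the calculation has -58.7 kcal/mol; the two lie 1.6 kcal/mol apart, outside the count's margin of 1.1 kcal/mol. The class's rule yields -61.6 kcal/mol plus 3.9 kcal/mol, that is -57.7 kcal/mol, and leaves 1.0 kcal/mol to the computed -58.7 kcal/mol: inside the class's margin of 1.2 kcal/mol; here the class's rule comes nearer; a step beyond the end of the class's range that lies nearer the median can still lie inside the class's margin, which is that range's longer side.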